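What has to be known before a single energy is asked for? Start with the drawing. In `o1[cH:3][cH:1][cH:9][cH:5]1` the carbons C3 and C5 stand next to the ring oxygen and each carries a hydrogen, while C1 and C9, bonded to each other, link them along the other side of the ring. The two ends of that ring bear the same groups as drawn. In `C/[CH:4]=[CH:8]/C=O` the double bond C4-C8 has a methyl group on C4 and the aldehyde group on C8. Each of the two reacting carbons of this partner thus carries one hydrogen and one substituent.

Which bonds have to change? The whole reaction is `o1[cH:3][cH:1][cH:9][cH:5]1.C/[CH:4]=[CH:8]/C=O>>C[C@@H:4]1[C@H:3]2O[C@H:5]([CH:9]=[CH:1]2)[C@H:8]1C=O`. C3-C4 forms and C5-C8 forms. C1-C9 rises to a double bond, and C4-C8, C3-C1 and C9-C5 each drop to a single bond. The ring oxygen stays bonded to C3 and C5 and ends up as a bridge in the product.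

Where, then, do the two paths part? The list of changing bonds is the same for both, and at both transition states the reacting atoms form a ring of six atoms, with the aldehyde carbonyl s-cis to the C4-C8 double bond. The paths go by their names, exo and endo. The exo path leads to `C[C@H:4]1[C@H:8](C=O)[C@H:5]2[CH:9]=[CH:1][C@@H:3]1O2` and the endo path to `C[C@@H:4]1[C@@H:8](C=O)[C@H:5]2[CH:9]=[CH:1][C@@H:3]1O2`, two products that differ in configuration at C4 and at C8.

Does anything in the structures tell the names apart in energy? The forecaster pictured the aldehyde carbonyl of the endo arrangement close to the developing pi system of the diene. It reasoned that this placement should bring a slight attraction. It thought that the attraction would be weak with this diene, and it judged that the trans methyl group would weaken it further. The forecaster expected that the two barriers would be nearly equal, with the endo path lower by a small amount.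

Energies are given in electronic energy at ωB97M-V/def2-TZVP//B3LYP-D3(BJ)/def2-SVP in the gas phase, unless something else is named, and a barrier is counted from the separated molecules. The blind forecast that the two barriers would come out about the same does not hold: the barrier in electronic energy above the separated molecules at ωB97M-V/def2-TZVP//B3LYP-D3(BJ)/def2-SVP in the gas phase on the endo path, 20.9 kcal/mol, is lower than that on the exo path, 22.0 kcal/mol. As to the size of the gap, the blind forecast of 0.4 kcal/mol for the gap between the two barriers in electronic energy above the separated molecules at ωB97M-V/def2-TZVP//B3LYP-D3(BJ)/def2-SVP in the gas phase came out 0.7 kcal/mol too small.

What does the calculation say about the distance between the two paths? The barrier in electronic energy above the separated molecules at ωB97M-V/def2-TZVP//B3LYP-D3(BJ)/def2-SVP in the gas phase of the endo path lies 1.1 kcal/mol below that of the exo path. On these figures, the endo path is favoured over the exo path, of the paths computed. A second pair of barriers is at hand: the barrier in electronic energy above the separated molecules at B3LYP-D3(BJ)/def2-SVP in the gas phase on the endo path, 16.3 kcal/mol, is lower than that on the exo path, 18.2 kcal/mol.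

What of the two products? The reaction energy in electronic energy between the separate, relaxed molecules of the two sides at ωB97M-V/def2-TZVP//B3LYP-D3(BJ)/def2-SVP in the gas phase on the exo path, -9.5 kcal/mol, and that on the endo path, -8.9 kcal/mol, are about the same.

Now the transition states, the structures that the barriers belong to. How far has each forming bond come there? For that measure, bond orders are Wiberg bond orders in the IAO basis, at B3LYP-D3(BJ)/def2-SVP. The transition state is central in both paths.

Take the exo path and look at its two new bonds, where the calculation has lengths of 1.91 Å for C3-C4 and 2.39 Å for C5-C8 at the exo transition state. The two forming bonds have made 45% of their change in bond order on average, and C3-C4 is further along than C5-C8 at the exo transition state. The same structure has a synchronicity of 0.69 at the exo transition state.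

Turn to the endo path, whose optimised structure has lengths of 1.83 Å for C3-C4 and 2.54 Å for C5-C8 at the endo transition state. The two forming bonds have made 45% of their change in bond order on average, and at the endo transition state, C3-C4 is further along than C5-C8. That structure comes with a synchronicity of 0.58 at the endo transition state.

Set side by side, how far along are the two structures overall? The mean share of their change in bond order that the two forming bonds have made at the exo transition state, 45%, and that at the endo transition state, 45%, are about the same. What, then, of each bond taken by itself? Bond by bond, C3-C4 at the exo transition state, 1.91 Å, is longer than that bond at the endo transition state, 1.83 Å, and C5-C8 at the exo transition state, 2.39 Å, is shorter than that bond at the endo transition state, 2.54 Å. As for the balance between the two new bonds, the synchronicity at the endo transition state, 0.58, is smaller than that at the exo transition state, 0.69.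

And the C3-C4 distance at the transition state: does it go along with the barrier here?

In this pair the lower barrier in electronic energy above the separated molecules at ωB97M-V/def2-TZVP//B3LYP-D3(BJ)/def2-SVP in the gas phase goes with the shorter C3-C4 distance at the transition state.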